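Groups at the reacting atoms, for my own reference: `C1CC1[C:4]#[N+:2][O-:1]` carries a cyclopropyl ring on C4, and `CO[C:8]#[CH:3]` carries a methoxy group on C8 and a single hydrogen on C3. The product as drawn is `CO[c:8]1[o:1][n:2][c:4](C2CC2)[cH:3]1`. The step drawn here, read from left to right, is a 1,3-dipolar cycloaddition of a nitrile oxide to an alkyne.

Now the atoms. In the nitrile oxide, C4 is triple-bonded to N2, N2 bears the formal plus charge and O1 bears the formal minus charge. In the alkyne, C3 and C8 are joined by a triple bond, and the oxygen of the methoxy group sits directly on C8. Two bonds form: C4-C3, from the carbon end of the nitrile oxide to the alkyne carbon with the hydrogen, and O1-C8, from its oxygen end to the alkyne carbon with the methoxy group. At the saddle point the reacting atoms form a ring of five atoms. The product is a neutral five-membered ring, with no formal charge on N2 or O1. C4-N2 and C3-C8, drawn triple on the left, are ring bonds on the right. In the product C8 is bonded to two oxygens, O1 in the ring and the methoxy oxygen.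

No structure was relaxed in a solvent model: each such model acts on the gas-phase geometries as they are; a barrier is counted from the separated molecules; one level serves throughout, B3LYP-D3(BJ)/def2-SVP, and the energies are electronic. This step has a barrier of 7.8 kcal/mol in the gas phase and one of 10.4 kcal/mol in a conductor-like polarizable continuum model of acetonitrile, a shift of +2.6 kcal/mol with the change of medium. With 285 steps of this class counted, the shift of the barrier has +2.0 kcal/mol as its median and +1.1 kcal/mol to +2.9 kcal/mol as the span of eight in ten; this step, itself counted, lies within that span. When a further step of the class is taken up, its barrier in the gas phase plus 2.0 kcal/mol stands for the one in the conductor-like model of acetonitrile; the margin on that is 0.9 kcal/mol (so far does the span reach from its median); no error of a continuum model is in that margin, only the spread of the shift. This step's barrier by the rule is 7.8 kcal/mol plus 2.0 kcal/mol, which is 9.8 kcal/mol, beside 10.4 kcal/mol computed in the conductor-like model of acetonitrile; the gap, 0.6 kcal/mol, lies inside the margin; had nothing been added, 2.6 kcal/mol would lie between the two.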